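`Fc1ccc([N:9]=[N+:6]=[N-:5])cc1.C[C:4]#[C:8]C(F)(F)F`

Let us start at the board with the two partners as drawn. On the azide, N9 carries a phenyl ring with fluorine para to the azide group, N6 is the middle nitrogen with a formal plus charge, and N5 is the terminal nitrogen with a formal minus charge. As drawn, N9 and N6 share a double bond, and so do N6 and N5. On the alkyne, C4 carries a methyl group, C8 carries a trifluoromethyl group, and the two carbons share a triple bond. Here is the reaction with its labels: `Fc1ccc([N:9]=[N+:6]=[N-:5])cc1.C[C:4]#[C:8]C(F)(F)F>>C[c:4]1[n:9](-c2ccc(F)cc2)[n:6][n:5][c:8]1C(F)(F)F`. As drawn, from left to right, this step is a 1,3-dipolar cycloaddition of an azide to an alkyne.

Now we read the right-hand side. N9 is bonded to C4 there and N5 is bonded to C8, so two new bonds form and close a ring. The fluorophenyl group stays on N9, the methyl group stays on C4, and the trifluoromethyl group stays on C8. N6 sits in the ring between N9 and N5. Counting around the drawn product, we find a five-membered ring of three nitrogens and two carbons.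

What is open is how the energy runs from one side of the arrow to the other, and we take that one question at a time. We write down two conventions and then walk along the path from the reactant end. Energies are given in electronic energy at B3LYP-D3(BJ)/def2-SVP in the gas phase, unless something else is named, and a barrier is counted from the complex of the two partners. Bond orders are Wiberg bond orders in the IAO basis. Along the path the bonds change in one stage.

We take N9 with C4 and N5 with C8 as the pairs to watch. In the calculation, 4% into the stretch of the path in which the bonds change, the electronic energy at B3LYP-D3(BJ)/def2-SVP in the gas phase stands at 15.7 kcal/mol above the complex of the two partners; N9-C4 is 2.51 Å long (bond order 0.08), N5-C8 is 2.45 Å long (0.08).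

Where does the transition state lie? The transition state lies at 30% of the stretch of the path in which the bonds change. And how high does it stand? The calculation gives a barrier of 20.8 kcal/mol in electronic energy above the complex of the two partners at B3LYP-D3(BJ)/def2-SVP in the gas phase. Right beside it comes a barrier of 23.8 kcal/mol in electronic energy above the complex of the two partners at ωB97M-V/def2-TZVP//B3LYP-D3(BJ)/def2-SVP in the gas phase. How far have the two forming bonds come at that saddle point? The two forming bonds have made 21% of their change in bond order at the transition state, on average: by that measure (under 40% early, over 60% late) it is early; where it lies on the way, in per cent of the stretch, is another measure.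

Next we read the same pairs, N9 with C4 and N5 with C8, on the product side of the transition state. Along the computed path, 75% into the stretch of the path in which the bonds change, the electronic energy at B3LYP-D3(BJ)/def2-SVP in the gas phase stands at 14.0 kcal/mol below the complex of the two partners; N9-C4 is 1.77 Å long (bond order 0.85), N5-C8 is 1.55 Å long (1.02).

At 75% of that stretch the path is not yet at its end: the energy there lies 50.4 kcal/mol above the minimum at the product end of the path. The computed step carries a -64.4 kcal/mol reaction energy in electronic energy between the minima at the two ends of the path at B3LYP-D3(BJ)/def2-SVP in the gas phase.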